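On the ring of `COC(=O)c1cccc(-[n:1]2[n:6][c:2](C)[o:8][c:5]2=O)c1`, a methyl group sits on C2, a carbonyl oxygen outside the ring sits on C5, and a benzene ring sits on N1; that benzene ring carries an ester group meta to N1. The step as drawn is `COC(=O)c1cccc(-[n:1]2[n:6][c:2](C)[o:8][c:5]2=O)c1>>COC(=O)c1cccc([N-:1][N+:6]#[C:2]C)c1.O=[C:5]=[O:8]`. The step drawn here, read from left to right, is a loss of carbon dioxide from a 1,3,4-oxadiazol-2(3H)-one to a nitrile imine.

The reactant holds one five-membered heterocycle, built from two nitrogens, two carbons and one oxygen. Within it, N1 is bonded to N6 and C5, N6 is drawn with a double bond to C2, and O8 bridges C2 and C5. C5 is the carbonyl carbon, joined to N1 and O8 inside the ring and to its own oxygen outside it. The three neighbours of C2 are the methyl carbon, N6 and O8. N6 bears nothing beyond its two ring neighbours. The ester group, the methyl group and the bond from N1 to the benzene ring are drawn alike on both sides of the reaction.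

Two bonds break, C2-O8 and N1-C5, and the ring opens at both. C5, O8 and the carbonyl oxygen make up carbon dioxide, in which C5-O8 rises to a double bond and C5 bears two double bonds to oxygen. In the other product, an open chain, C2 bears the methyl group and a triple bond to N6. N6 carries a formal positive charge, and N1 carries a formal negative charge beside its benzene ring.

Geometries from B3LYP-D3(BJ)/def2-SVP; on them electronic energies in the gas phase, barriers from the reactant at its lowest located minimum. The barrier of this step: 53.2 kcal/mol at B3LYP/def2-SVP; 53.4 kcal/mol at B3LYP-D3(BJ)/def2-SVP; the move, +0.2 kcal/mol. The class's own record, 35 steps computed alike: a median move of +0.1 kcal/mol, eight of ten from -0.1 kcal/mol to +0.2 kcal/mol: this step lies at the upper edge of that span. A small median move, +0.1 kcal/mol: on a next step of this class computed alike allow for 0.2 kcal/mol around the barrier at B3LYP/def2-SVP with the median added: so near the sum came to the barrier at B3LYP-D3(BJ)/def2-SVP in eight of ten or more of these steps. For this step too the sum came within the allowance: 53.3 kcal/mol, 0.1 kcal/mol from its barrier at B3LYP-D3(BJ)/def2-SVP.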